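A: Start with the drawing, `CC1([CH2:5][CH2:1][NH2:8])CO1`. C5 is a methylene carbon. On one side it is joined to the quaternary carbon of a three-membered ring, which holds an oxygen and also carries a methyl group. On the other side it is joined to C1. C1 bears H1 and the amino nitrogen N8.

B: And the products?

A: `[NH2+:8]=[CH-:1]` and `CC1([CH3:5])CO1`. C5-C1 breaks, C1-H1 breaks, and C5-H1 forms. H1 moves from C1 to the neighbouring C5, so C1, H1 and C5 make a ring of three atoms at the transition state, with N8 outside it. The oxygen ring is drawn the same on both sides.

B: What would someone say who had only these drawings?

A: The forecaster reasoned that this is a carbene insertion into a carbon-hydrogen bond run backwards. It reasoned that the barrier should be at least the whole cost of pulling the fragments apart. The forecaster thought the amino group would ease that cost, but it expected the climb to stay very large.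

B: And the position of the saddle point?

A: The forecaster argued that so costly a step should have a late transition state, close to the separated fragments.

B: The sequence?

A: The forecaster pictured C5-C1 stretching and breaking ahead of the hydrogen shift, and it expected H1 to slide over to C5 only afterwards. It concluded that the path would show two recognisable stages.

B: Then walk the path. Conventions, please.

A: For the energies, unless something else is named, an energy here is an electronic energy at B3LYP-D3(BJ)/def2-SVP in the gas phase, and a barrier is counted from the minimum at the reactant end of the path. For the bonding, the bond orders are of Wiberg's kind, in the IAO basis and the charges are IAO charges.

B: Where do the three atoms of the ring stand near the start of the stretch?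

A: Look at the carbon-carbon distance and at where H1 sits: at 3% of the stretch of the path in which the bonds change the electronic energy at B3LYP-D3(BJ)/def2-SVP in the gas phase is 27.5 kcal/mol above the minimum at the reactant end of the path, with C5-H1 at 2.48 Å (bond order 0.00), C1-H1 at 1.10 Å (0.96), C5-C1 at 2.03 Å (0.81).

B: Now the top. How high?

A: The climb comes out as a barrier of 72.3 kcal/mol in electronic energy above the minimum at the reactant end of the path at B3LYP-D3(BJ)/def2-SVP in the gas phase. On the same geometry a second level gives a barrier of 79.3 kcal/mol in electronic energy above the minimum at the reactant end of the path at ωB97M-V/def2-TZVP//B3LYP-D3(BJ)/def2-SVP in the gas phase.

B: Against the figure named beforehand?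

A: The blind forecast of 78.0 kcal/mol for the barrier in electronic energy above the minimum at the reactant end of the path at B3LYP-D3(BJ)/def2-SVP in the gas phase lies 5.7 kcal/mol over the calculated value.

B: Where on the stretch does that top lie?

A: The transition state comes at 48% of the stretch of the path in which the bonds change. As to its character, the blind forecast that the transition state would be late does not hold: judged by how far the bond changes have come, the transition state is early.

B: How do the bonds compare right there?

A: At that point C5-C1 is further along than C5-H1 at the transition state, and at the transition state, C1-H1 is less advanced than C5-C1.

B: Does that decide the sequence over the whole path?

A: The blind forecast that C5-C1 would change before C5-H1 along the path has the numbers leaning in its favour: they put C5-C1 ahead, though not by enough on every measure for a firm call.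

B: And the number of stages?

A: On the form of the path, the forecast that the path would run in two stages does not hold: along the path the bonds change in one stage.

B: Finish at the product end. Where is H1, and what is left between the two carbons?

A: The fragments there look like this: at 98% of the stretch of the path in which the bonds change the electronic energy at B3LYP-D3(BJ)/def2-SVP in the gas phase is 52.5 kcal/mol above the minimum at the reactant end of the path, with C5-H1 at 1.10 Å (bond order 0.90), C1-H1 at 2.02 Å (0.06), C5-C1 at 2.83 Å (0.04).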